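Notes to self on this ketone pair. What is drawn first: ethanol, `C[CH2:7][OH:5]`, meets either `[O:8]=[C:6](C1OCCO1)C(F)(F)F` or `N#Cc1cccc([C:6](=[O:8])C(F)(F)F)c1`. In both ketones C6 is the carbonyl carbon, double-bonded to O8, and it carries a trifluoromethyl group. The second group on C6 is the one change: a 1,3-dioxolan-2-yl ring in one member, a 3-cyanophenyl ring in the other. So the change sits directly on an atom that gains a bond. On the ethanol side, C7 carries H7 and a methyl group, and O5 carries H5. The reaction as drawn, for the first member: `C[CH2:7][OH:5].FC(F)(F)[C:6](C1OCCO1)=[O:8]>>C[CH:7]=[O:5].FC(F)(F)[C@H:6](C1OCCO1)[OH:8]`. In the same step H7-C7 breaks and H7-C6 forms, while O5-H5 breaks and H5-O8 forms.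

The forecaster reasoned that the 3-cyanophenyl ring would stabilise the ketone by conjugation and that part of this would be lost along the path. It thought the meta cyano group would only partly offset that. For the 1,3-dioxolan-2-yl group the forecaster expected no conjugation to lose, and the two ring oxygens should pull electron density away from C6. The forecaster concluded that the 1,3-dioxolan-2-yl member would have the lower barrier, and it guessed the size of the gap.

Convention before any energy: unless something else is named, barriers are counted from the separated molecules and given in electronic energy, in the gas phase, at ωB97M-V/def2-TZVP//B3LYP-D3(BJ)/def2-SVP. The blind forecast that the 1,3-dioxolan-2-yl member would have the lower barrier holds: the barrier in electronic energy above the separated molecules at ωB97M-V/def2-TZVP//B3LYP-D3(BJ)/def2-SVP in the gas phase for the 3-cyanophenyl member, 25.9 kcal/mol, is higher than that for the 1,3-dioxolan-2-yl member, 20.1 kcal/mol. As to the size of the gap, the blind forecast of 3.0 kcal/mol for the gap by which the 1,3-dioxolan-2-yl member would lie below the other, both barriers taken in electronic energy above the separated molecules at ωB97M-V/def2-TZVP//B3LYP-D3(BJ)/def2-SVP in the gas phase, came out 2.8 kcal/mol too small. Stated from one member to the other, the barrier in electronic energy above the separated molecules at ωB97M-V/def2-TZVP//B3LYP-D3(BJ)/def2-SVP in the gas phase of the 3-cyanophenyl member lies 5.8 kcal/mol above that of the 1,3-dioxolan-2-yl member.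

Now the two transition states. By bond order is meant the Wiberg bond order in the IAO basis, by charge the IAO charge, at B3LYP-D3(BJ)/def2-SVP. How far has each bond come, beginning at C6, the atom with the changed group? H7 is the hydrogen arriving there. At the transition state of the 1,3-dioxolan-2-yl member, H7-C7 and H7-C6 are about equally far along, and H7-C7 and H7-C6 are about equally far along at the transition state of the 3-cyanophenyl member. Across the pair, the two members are about the same in the share of its change in bond order that H7-C6 has made, the share of its change in bond order that H7-C7 has made, the charge on H7, the charge on C7, the charge on O5, the charge on H5 and the charge on O8, all at the transition state.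

C6 itself is the atom still to check. The charge on C6 at the transition state of the 1,3-dioxolan-2-yl member, 0.17 e, is more negative than that at the transition state of the 3-cyanophenyl member, 0.20 e.

That leaves H5, moving between O5 and O8. The share of its change in bond order that H5-O8 has made at the transition state of the 1,3-dioxolan-2-yl member, 42%, is smaller than that at the transition state of the 3-cyanophenyl member, 48%, and the share of its change in bond order that O5-H5 has made at the transition state of the 1,3-dioxolan-2-yl member, 41%, is smaller than that at the transition state of the 3-cyanophenyl member, 47%. Within each member, H5-O8 and O5-H5 are about equally far along at the transition state of the 1,3-dioxolan-2-yl member, and at the transition state of the 3-cyanophenyl member, H5-O8 and O5-H5 are about equally far along. Linking the two hydrogens in the 3-cyanophenyl member, at the transition state of the 3-cyanophenyl member, H7-C6 and H5-O8 are about equally far along.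

Position along the path: the transition state is central in both members. For the whole step, in the calculation, the reaction energy in electronic energy between the separate, relaxed molecules of the two sides at ωB97M-V/def2-TZVP//B3LYP-D3(BJ)/def2-SVP in the gas phase for the 3-cyanophenyl member, -5.7 kcal/mol, is higher than that for the 1,3-dioxolan-2-yl member, -12.3 kcal/mol. Finally, with the geometry's own functional, the barrier in electronic energy above the separated molecules at B3LYP-D3(BJ)/def2-SVP in the gas phase for the 3-cyanophenyl member, 16.6 kcal/mol, is higher than that for the 1,3-dioxolan-2-yl member, 10.0 kcal/mol.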